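In the azide `CS(=O)(=O)[N:2]=[N+:1]=[N-:8]` and the alkyne `FC(F)[C:6]#[CH:7]`, two carbon-nitrogen bonds have to be made and none has to be broken. N2 carries the methanesulfonyl group, N8 is the terminal nitrogen of the chain, and N1 stands between them. Of the two alkyne carbons, C6 carries the difluoromethyl group and C7 carries hydrogen. The atoms of N1-N8 and of C6-C7 stay bonded to each other and end up as neighbours in a ring. N2 and N8 each take up one carbon, and two pairings are open.

One path makes N2-C6 and N8-C7, as drawn in `CS(=O)(=O)[N:2]=[N+:1]=[N-:8].FC(F)[C:6]#[CH:7]>>CS(=O)(=O)[n:2]1[n:1][n:8][cH:7][c:6]1C(F)F`. It ends in `CS(=O)(=O)[n:2]1[n:1][n:8][cH:7][c:6]1C(F)F`, where the carbon with the difluoromethyl group is bonded to the nitrogen with the sulfonyl group. The other path makes N2-C7 and N8-C6, as drawn in `CS(=O)(=O)[N:2]=[N+:1]=[N-:8].FC(F)[C:6]#[CH:7]>>CS(=O)(=O)[n:2]1[n:1][n:8][c:6](C(F)F)[cH:7]1`. It ends in `CS(=O)(=O)n1cc(C(F)F)nn1`, where the carbon with the difluoromethyl group is bonded to the terminal nitrogen of the former chain. Each product is a five-membered ring of three nitrogens and two carbons. The two paths therefore make the same kinds of bond and differ in which carbon goes to which nitrogen.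

What is open can be put as questions. How far have the new bonds come at each transition state, and does one of them run ahead of its partner? How high is each barrier? And what sets the two transition states apart?

Geometry comes first. For the progress of each bond, bond orders are Wiberg bond orders in the IAO basis, at B3LYP-D3(BJ)/def2-SVP. Along the path to `CS(=O)(=O)[n:2]1[n:1][n:8][cH:7][c:6]1C(F)F`, the optimised structure has 2.17 Å for N2-C6 and 2.15 Å for N8-C7 at the transition state of the substituted carbon at substituted nitrogen path. The bond orders then give the progress: N2-C6 has covered 21% of the way to its product bond order, and N8-C7 has covered 24% of the way to its product bond order. Along the path to `CS(=O)(=O)[n:2]1[cH:7][c:6](C(F)F)[n:8][n:1]1`, the optimised structure has 2.15 Å for N2-C7 and 2.19 Å for N8-C6 at the transition state of the substituted carbon at terminal nitrogen path. Here too the bond orders give the progress: N2-C7 has covered 23% of the way to its product bond order, and N8-C6 has covered 22% of the way to its product bond order.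

Energies come next. The setting, unless another is named: electronic energy, ωB97M-V/def2-TZVP//B3LYP-D3(BJ)/def2-SVP, the gas phase, with a barrier measured from the separated molecules. Both paths start from the same pair of molecules, `CS(=O)(=O)N=[N+]=[N-]` and `C#CC(F)F`. In the calculation, the barrier in electronic energy above the separated molecules at ωB97M-V/def2-TZVP//B3LYP-D3(BJ)/def2-SVP in the gas phase on the substituted carbon at substituted nitrogen path, 17.5 kcal/mol, and that on the substituted carbon at terminal nitrogen path, 18.3 kcal/mol, are about the same. Stated as a gap, the barrier in electronic energy above the separated molecules at ωB97M-V/def2-TZVP//B3LYP-D3(BJ)/def2-SVP in the gas phase of the substituted carbon at terminal nitrogen path and that of the substituted carbon at substituted nitrogen path lie 0.8 kcal/mol apart, which counts as about the same. On the verdict, the substituted carbon at substituted nitrogen path and the substituted carbon at terminal nitrogen path lie too close to name a winner.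

The transition states can now be taken one question at a time. How do the two new bonds stand to each other in each structure? For the pairing of N2 with C6, N2-C6 at the transition state of the substituted carbon at substituted nitrogen path, 2.17 Å, and N8-C7, 2.15 Å, are about the same. In terms of bond order, at the transition state of the substituted carbon at substituted nitrogen path, N8-C7 and N2-C6 are about equally far along. The same question goes to the pairing of N2 with C7. There, N8-C6 at the transition state of the substituted carbon at terminal nitrogen path, 2.19 Å, is longer than N2-C7, 2.15 Å. In terms of bond order, at the transition state of the substituted carbon at terminal nitrogen path, N2-C7 and N8-C6 are about equally far along. Where along the way from the starting molecules to the ring does each saddle point stand? In the calculation, the transition state is early in both paths.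

What of the two rings themselves? For these isomeric products, the reaction energy in electronic energy between the separate, relaxed molecules of the two sides at ωB97M-V/def2-TZVP//B3LYP-D3(BJ)/def2-SVP in the gas phase on the substituted carbon at substituted nitrogen path, -67.4 kcal/mol, is higher than that on the substituted carbon at terminal nitrogen path, -69.7 kcal/mol. A last comparison stays with the method that produced the geometries: the barrier in electronic energy above the separated molecules at B3LYP-D3(BJ)/def2-SVP in the gas phase on the substituted carbon at substituted nitrogen path, 9.6 kcal/mol, is lower than that on the substituted carbon at terminal nitrogen path, 12.5 kcal/mol.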